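`CN(C)[C:6](=[CH2:8])[O:1][CH2:7]/[CH:5]=[CH:3]/Br`

Look at the bonds before anything else. C8-C3 forms and O1-C7 breaks, and that is the whole count of bonds made and lost. Here is the step with its labels: `CN(C)[C:6](=[CH2:8])[O:1][CH2:7]/[CH:5]=[CH:3]/Br>>CN(C)[C:6]([CH2:8][C@H:3](Br)[CH:5]=[CH2:7])=[O:1]`. Trace the chain in the reactant `CN(C)[C:6](=[CH2:8])[O:1][CH2:7]/[CH:5]=[CH:3]/Br`: C8 is doubly bonded to C6, C6 carries O1 and the dimethylamino group, O1 is joined to the methylene carbon C7, then come C5 and C3, and C3 bears the bromine. What happens to the bonds in between? C6-O1 rises to a double bond and C7-C5 rises to a double bond. C8-C6 drops to a single bond and C5-C3 drops to a single bond. You end with the amide `[CH2:7]=[CH:5][C@@H:3](Br)[CH2:8][C:6](=[O:1])N(C)C`, in which C3 is a stereocentre next to a vinyl group.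

What does the saddle point look like? The reacting atoms form a ring of six atoms there, and its shape is a chair. The saddle point and the minima on both sides were optimised at B3LYP-D3(BJ)/def2-SVP in the gas phase; every other level is a single point on those geometries.

Now you can ask what a paper never tells you by itself. How much does the barrier of this step depend on the level named beside it? Which way does each of the other two levels shift it, and by how much? A word on conventions: energies are given in electronic energy at B3LYP-D3(BJ)/def2-SVP in the gas phase, unless something else is named, and a barrier is counted from the reactant at its lowest located minimum.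

Take the shifts one level at a time. Set against B3LYP-D3(BJ)/def2-SVP, M06-2X/6-31G(d)//B3LYP-D3(BJ)/def2-SVP raises the barrier, counted from the reactant at its lowest located minimum, by 4.6 kcal/mol, both in electronic energy in the gas phase. And the third level? Set against B3LYP-D3(BJ)/def2-SVP, PBE0-D3(BJ)/def2-TZVP//B3LYP-D3(BJ)/def2-SVP raises the barrier, counted from the reactant at its lowest located minimum, by 1.5 kcal/mol, both in electronic energy in the gas phase.

How high, then, is the climb itself at each of the three? In the calculations, the barrier in electronic energy above the reactant at its lowest located minimum in the gas phase, always with the saddle point and the minima on both sides as optimised at B3LYP-D3(BJ)/def2-SVP, comes to 20.7 kcal/mol at B3LYP-D3(BJ)/def2-SVP, 25.3 kcal/mol at M06-2X/6-31G(d) and 22.2 kcal/mol at PBE0-D3(BJ)/def2-TZVP.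

That leaves the other side of the step, the product. At the geometry's own level the step has a reaction energy of -35.0 kcal/mol in electronic energy between the separate, relaxed molecules of the two sides at B3LYP-D3(BJ)/def2-SVP in the gas phase. The next level yields a reaction energy of -33.3 kcal/mol in electronic energy between the separate, relaxed molecules of the two sides at M06-2X/6-31G(d)//B3LYP-D3(BJ)/def2-SVP in the gas phase. The third one comes to a reaction energy of -34.8 kcal/mol in electronic energy between the separate, relaxed molecules of the two sides at PBE0-D3(BJ)/def2-TZVP//B3LYP-D3(BJ)/def2-SVP in the gas phase.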